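`CC([C@H:3]1[N:1]([CH2:6]Cn2c1nc(-c1ccccc1)c2)[C:4](=[O:2])[CH:7]([CH3:5])C)C`

On both sides of this step the connections stay as drawn: the six-membered ring remains fused to the imidazole, the phenyl group remains on the imidazole, and the isopropyl group remains on C3. The molecule is `CC([C@H:3]1[N:1]([CH2:6]Cn2c1nc(-c1ccccc1)c2)[C:4](=[O:2])[CH:7]([CH3:5])C)C`. The moving part is C4-N1, the bond joining the carbonyl carbon to the ring nitrogen. The motion is a turn about the carbon-nitrogen bond of a tertiary amide. Its ring flanks are C3 and C6, and its acyl side ends in the branched carbon C7. Behind the energies and structures stands a neural network potential, OrbMol v2.

The forecaster weighed the two flanks, a crowded methine at C3 and a plain ring methylene at C6. At the start C6 lay beside O2, which left C3 facing the branched C7, and that arrangement was judged strained, though eased by the isopropyl group going axial and the C3 hydrogen lying near the amide plane. At the end C3 lay beside the small oxygen and C6 faced C7, which seemed the more comfortable arrangement. A weak contact between the C3 hydrogen and O2 might help, while repulsion between the imidazole nitrogen's lone pair and O2 would offset part of the gain, and the end was placed slightly below the start. For the barrier the forecaster began from the usual cost of amide rotation in the gas phase, gave the electron-withdrawing heteroaryl neighbour only a minor role, and let steric relief on twisting carry the estimate somewhat under that cost. At the saddle, conjugation was taken to be lost, with the axis stretching and the nitrogen pyramidalising.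

Barriers count from the starting form, as gas-phase electronic energy. The path takes a climb of 16.9 kcal/mol to the saddle point. The path began from one starting conformer. For the barrier the forecast stood at 15.0 kcal/mol, 1.9 kcal/mol too low. The second minimum sits 5.3 kcal/mol above the first. The guess for end minus start, -0.7 kcal/mol, ended up 6.0 kcal/mol too low. The potential was fitted to ωB97M-V/def2-TZVPD. The profile also holds a return barrier of 11.6 kcal/mol.

In the first minimum C6 stands on the side of O2, and in the second minimum C3 does. The dihedral angle O2-C4-N1-C6 moves from about -5° through 68° at the saddle to about -175°. At the saddle point the dihedral angle O2-C4-N1-C3 comes to -60°; it is about -165° in the first minimum and about 0° in the second minimum. At the transition state C6 and C3 straddle the carbonyl plane and lean toward O2. C4-N1 comes to 1.44 Å at the saddle, against 1.37 Å in the first minimum and 1.37 Å in the second minimum. The guess for the axis at the saddle point, 1.45 Å, proved 0.01 Å too long. The total of the bond angles around N1 moves from 356° through about 335° at the saddle to 360°. C4-O2 goes from 1.22 Å through 1.20 Å at the saddle point to 1.22 Å. The group joined through C7-C4 turns as well: the torsion C5-C7-C4-O2 runs from about -30° in the first minimum to -122° in the transition structure and to about 105° in the second minimum. C4-C7 comes to 1.51 Å in the transition state, against 1.52 Å in the first minimum and 1.53 Å in the second minimum. Just one of the two ways over the top was followed.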